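In `C[O:5][CH:2](N)[CH:8](C)[NH:3]O>>C[O:5][CH:8](C)[CH:2](N)[NH:3]O`, C2-N3 forms, C8-O5 forms, C2-O5 breaks and C8-N3 breaks. A carbon-nitrogen bond forms, a carbon-oxygen bond forms, a carbon-nitrogen bond breaks and a carbon-oxygen bond breaks: this pattern the step shares with the other members of its class, steps that start from one molecule, all from two public data sets, all recomputed alike. For the class it counts which bonds change and which of them share an atom, nothing else in the molecule; no member has more than 10 non-hydrogen atoms. The reactant is an acyclic, uncharged molecule of eight non-hydrogen atoms, and two of its carbons, C2 and C8, are bonded to each other. C2 bears a hydrogen, an amino group and O5. O5 is the oxygen of a methoxy group, with a methyl carbon as its one further neighbour. C8 bears a hydrogen, a methyl group and N3. Beside C8, N3 carries one hydrogen and a hydroxyl group, whose oxygen has no label. The amino nitrogen on C2 has no label either. Two heteroatoms stand on C2 and one stands on C8, and both carbons are stereocentres for which the drawing gives no configuration. At the saddle point C2, O5, C8 and N3, the reacting atoms, form a ring of four atoms. The product is an isomer of the reactant: C2 now bears N3, the amino group and a hydrogen, and C8 bears O5, the methyl group and a hydrogen. Gas phase, electronic energies, barriers from the minimum at the reactant end of the path; the geometries come from B3LYP-D3(BJ)/def2-SVP. Between B3LYP/def2-SVP and B3LYP-D3(BJ)/def2-SVP this step's barrier moves by -0.2 kcal/mol: from 84.0 kcal/mol to 83.8 kcal/mol. The class's own record, 107 steps computed alike: a median move of -0.2 kcal/mol, eight of ten from -0.8 kcal/mol to +0.3 kcal/mol: this step lies inside that span. The class's median move is small, -0.2 kcal/mol, so it is the allowance that counts; for a next step of this class computed alike, add the class's median to its barrier at B3LYP/def2-SVP and allow 0.6 kcal/mol either way for the barrier at B3LYP-D3(BJ)/def2-SVP: in the class itself that held for eight of ten or more of the steps. If nothing is added, this step's barrier at B3LYP/def2-SVP is 0.2 kcal/mol off the one at B3LYP-D3(BJ)/def2-SVP; the class's median added gives a sum of 83.8 kcal/mol, 0.0 kcal/mol away: within the allowance. The 107 steps counted include this step.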